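The forecaster could see two drawn structures, the bonds that change between them, and the question asked; it could see no energy, no length and no bond order from the calculation. The reactant is `C[O:2][N:1](N)/[N:6]=[CH:7]/N` and the product is `C[O:2][CH:7](N)/[N:6]=[N:1]/N`. In the reactant the methoxy oxygen O2 sits on N1, which also carries an amino group and is joined to N6. N6 is doubly bonded to C7, and C7 bears a hydrogen and an amino group of its own. In the product the methoxy group stands on C7. On the way N1-O2 breaks and C7-O2 forms. The double bond changes place as well: C7-N6 drops to a single bond, and N1-N6 rises to a double bond. The four atoms N1, N6, C7 and O2 make up the ring of reacting atoms.

From these structures the forecaster reasoned that the oxygen would bridge the two ends of the chain of three atoms. It thought that such a shift should be geometrically awkward, since the oxygen would have to span the gap between N1 and C7 while the double bond moves. Some relief was expected from a lone pair on O2 reaching toward C7, and the amino groups were thought to ease a partial positive character at that carbon. The forecaster argued that the broken bond should be cheap to give up against the one gained, so that the step should release energy. Even so, the forecaster concluded that a shift through a small ring without outside help should cost a great deal. For the geometry it expected both partial bonds to be stretched beyond their normal lengths. The forecaster judged making and breaking to be about balanced, and it expected the release of energy to be moderate, so that the saddle point should lie midway.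

The geometry comes next. In the optimised reactant the bond to be given up shows an N1-O2 distance of 1.46 Å at the reactant end of the path, and at the saddle point the same pair of atoms shows an N1-O2 distance of 2.24 Å at the transition state. On this breaking bond, the forecast of 1.85 Å for N1-O2 came out 0.39 Å too short. The new bond ends with a C7-O2 distance of 1.42 Å at the product end of the path, and the saddle point has a C7-O2 distance of 2.30 Å at the transition state. The forecast of 1.95 Å for C7-O2 came out 0.35 Å too short.

How far each bond has come is a matter of bond order; by bond order is meant the Wiberg bond order in the IAO basis, by charge the IAO charge, at B3LYP-D3(BJ)/def2-SVP. By that count N1-O2 stands at 71% of its change in bond order at the transition state, while C7-O2 stands at 21% of its change in bond order. Breaking thus runs well ahead of making, against the forecaster's guess that the two would be about balanced. For the pair, on average the two forming and breaking bonds stand at 46% of their change in bond order. The chain between the two ends carries a C7-N6 bond order of 1.36 and an N1-N6 bond order of 1.32. The migrating oxygen has a charge of -0.34 e on O2 at the reactant end of the path and a charge of -0.59 e on O2 at the transition state. Regarding the place of the saddle point on the path, the blind forecast that the transition state would be central holds: the saddle point is central.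

The energies remain. As a convention, barriers are counted from the minimum at the reactant end of the path; unless something else is named they are given in electronic energy, in the gas phase, at ωB97M-V/def2-TZVP//B3LYP-D3(BJ)/def2-SVP. Between its two ends the step comes with a -34.8 kcal/mol reaction energy in electronic energy between the minima at the two ends of the path at ωB97M-V/def2-TZVP//B3LYP-D3(BJ)/def2-SVP in the gas phase. The functional of the geometry itself yields a 14.2 kcal/mol barrier in electronic energy above the minimum at the reactant end of the path at B3LYP-D3(BJ)/def2-SVP in the gas phase. A second functional on the same structures yields a 24.7 kcal/mol barrier in electronic energy above the minimum at the reactant end of the path at M06-2X/def2-TZVP//B3LYP-D3(BJ)/def2-SVP in the gas phase. The climb to the ring of four atoms finally comes out as a 22.4 kcal/mol barrier in electronic energy above the minimum at the reactant end of the path at ωB97M-V/def2-TZVP//B3LYP-D3(BJ)/def2-SVP in the gas phase. Against this value, the blind forecast of 40.0 kcal/mol for the barrier in electronic energy above the minimum at the reactant end of the path at ωB97M-V/def2-TZVP//B3LYP-D3(BJ)/def2-SVP in the gas phase came out 17.6 kcal/mol too high.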